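Start with the groups around the reacting atoms in `C[c:1]1[cH:6][c:7]([CH3:5])c[nH:9]1`. The five-membered ring holds one nitrogen, N9, which carries a hydrogen. Next to it stands C1, which bears a methyl group. C6 comes next and has only a hydrogen. C7 bears the second methyl group, whose carbon is C5. In the product `C[C+:1]1[C@H:6]([CH3:5])[C-:7]=C[NH:9]1` that methyl group stands on the neighbouring carbon. So C7-C5 breaks and C6-C5 forms. C6 now carries both a hydrogen and a methyl group, C7 is drawn with a negative charge, and C1 with a positive one. At the saddle point the reacting atoms form a ring of three atoms, C5, C6 and C7.

The saddle point and the minima on both sides were optimised at B3LYP-D3(BJ)/def2-SVP; the other levels are single points on those geometries. How high is the climb for this methyl shift? How does the number move from one level to the next? What does the product cost against the starting pyrrole?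

A word on conventions: unless something else is named, an energy here is an electronic energy at B3LYP-D3(BJ)/def2-SVP in the gas phase, and a barrier is counted from the minimum at the reactant end of the path. For the climb itself, the calculation gives a 107.2 kcal/mol barrier in electronic energy above the minimum at the reactant end of the path at B3LYP-D3(BJ)/def2-SVP in the gas phase. On the same functional taken alone, it gives a 107.8 kcal/mol barrier in electronic energy above the minimum at the reactant end of the path at B3LYP/def2-SVP//B3LYP-D3(BJ)/def2-SVP in the gas phase. The next functional yields a 105.5 kcal/mol barrier in electronic energy above the minimum at the reactant end of the path at M06-2X/def2-TZVP//B3LYP-D3(BJ)/def2-SVP in the gas phase. The third one yields a 105.1 kcal/mol barrier in electronic energy above the minimum at the reactant end of the path at ωB97M-V/def2-TZVP//B3LYP-D3(BJ)/def2-SVP in the gas phase.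

Now the reaction energies, in the same order of levels. For the geometry's own level the calculation gives a reaction energy of 78.4 kcal/mol in electronic energy between the minima at the two ends of the path at B3LYP-D3(BJ)/def2-SVP in the gas phase. Then comes a reaction energy of 79.1 kcal/mol in electronic energy between the minima at the two ends of the path at B3LYP/def2-SVP//B3LYP-D3(BJ)/def2-SVP in the gas phase. After that the calculation gives a reaction energy of 77.3 kcal/mol in electronic energy between the minima at the two ends of the path at M06-2X/def2-TZVP//B3LYP-D3(BJ)/def2-SVP in the gas phase, and finally a reaction energy of 75.3 kcal/mol in electronic energy between the minima at the two ends of the path at ωB97M-V/def2-TZVP//B3LYP-D3(BJ)/def2-SVP in the gas phase.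

What remains is how each barrier stands against the one at the geometry's own level. According to the calculation, at B3LYP-D3(BJ)/def2-SVP, in electronic energy, the D3(BJ) dispersion term moves the barrier, counted from the minimum at the reactant end of the path, by 0.6 kcal/mol, which counts as about the same. For the second functional, going from B3LYP-D3(BJ)/def2-SVP to M06-2X/def2-TZVP//B3LYP-D3(BJ)/def2-SVP, in electronic energy in the gas phase, lowers the barrier, counted from the minimum at the reactant end of the path, by 1.7 kcal/mol. For the third, going from B3LYP-D3(BJ)/def2-SVP to ωB97M-V/def2-TZVP//B3LYP-D3(BJ)/def2-SVP, in electronic energy in the gas phase, lowers the barrier, counted from the minimum at the reactant end of the path, by 2.1 kcal/mol.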